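What can be read off the drawing before any number is asked for? The reactant `C[C:6]1=N[C:3](C)(C(=O)O)[CH:8]=[CH:4]1` is a five-membered ring. C3 bears a methyl group and a carboxylic acid group and is bonded to the ring nitrogen. C6 bears a methyl group and holds the double bond to that same nitrogen. C8 and C4 each carry one hydrogen and share the ring's carbon-carbon double bond. The products are the three-membered ring `C[C:6]1=N[C:3]1(C)C(=O)O` and `C#C`.

Which bonds have to change? C3-C8 breaks and C6-C4 breaks, which releases the two-carbon unit. C3-C6 forms, which closes the three-membered ring. Between C8 and C4 the drawing goes from a double bond to a triple bond. The four reacting atoms make up a ring of four at the saddle point.

What would one say from the structures alone? The forecaster reasoned that a five-membered ring is given up for a three-membered ring plus a small alkyne, so the climb should be costly. The forecaster argued that loosening C3-C8 would leave a tertiary centre next to the acid group and the nitrogen, and it reasoned that stretching C6-C4 would gain less support. The forecaster therefore expected C3-C8 to be stretched markedly at the transition state. The forecaster thought that C3 and C6 sit close across the ring, yet it expected the new bond to be only partly made. The forecaster judged C3-C8 to be further on than C3-C6.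

What has to be known next is the geometry. The calculation gives lengths of 1.72 Å for C3-C6 and 2.41 Å for C3-C8 and 1.56 Å for C6-C4 at the transition state. On the new bond: the forecast of 2.15 Å for C3-C6 came out 0.43 Å too long. On the bond to C8: the forecast of 2.25 Å for C3-C8 came out 0.16 Å too short.

Lengths alone do not say what share of its change a bond has made, and for that a measure must be fixed: by bond order is meant the Wiberg bond order in the IAO basis, by charge the IAO charge, at B3LYP-D3(BJ)/def2-SVP on the data set's geometries. The calculation then gives a bond order of 0.55 for C3-C6 at the transition state and a bond order of 0.19 for C3-C8. For the other bond to the departing unit it gives a bond order of 0.84 for C6-C4, and for the bond inside that unit a bond order of 2.10 for C8-C4. How do the two breaking bonds stand to one another? At the transition state, C3-C8 is further along than C6-C4. In shares: C3-C8 has made 81% of its change in bond order at the transition state, and C6-C4 has made 22% of its change in bond order. For the closing bond, C3-C6 has made 59% of its change in bond order. On C3-C8 against C3-C6: the blind forecast that C3-C8 would be further along than C3-C6 at the transition state has the numbers leaning in its favour: the shares of change in bond order put C3-C8 ahead, though it does not lead by enough on every measure for a firm call. Where does the saddle point sit between the two sides? By the calculation, the three forming and breaking bonds have made 54% of their change in bond order on average at the transition state, and this is a central transition state.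

Is charge separated among the four atoms? The calculation gives a charge of 0.11 e on C3 at the transition state and a charge of 0.26 e on C6, while the two carbons of the departing unit show a charge of -0.17 e on C8 and a charge of -0.14 e on C4.

Only now the energies, and a sceptic asks what they mean and whose they are. Here energies are given in electronic energy at B3LYP-D3/TZVP in the gas phase, unless something else is named, and a barrier is counted from the reactant as the data set optimised it on its own. The RGD1 data set gives the energies, at B3LYP-D3/TZVP; ours, on the set's geometries, are the bond orders and charges, at B3LYP-D3(BJ)/def2-SVP; the set assigned the saddle point to this reaction with a trained classifier, and it reports no path followed from it at a DFT level. How high is the climb? The calculation gives a barrier of 126.6 kcal/mol in electronic energy at B3LYP-D3/TZVP in the gas phase (above the reactant as the data set optimised it on its own). On that height: the blind forecast of 68.0 kcal/mol for the barrier in electronic energy at B3LYP-D3/TZVP in the gas phase (above the reactant as the data set optimised it on its own) came out 58.6 kcal/mol too low. How do the two sides compare? The calculation gives a reaction energy in electronic energy at B3LYP-D3/TZVP in the gas phase (between the molecules of the two sides, each as the data set optimised it on its own) that comes to 73.0 kcal/mol. And the way back, acetylene adding to the three-membered ring? For it the calculation gives a reverse barrier of 53.6 kcal/mol in electronic energy at B3LYP-D3/TZVP in the gas phase (above the separate products, each as the data set optimised it on its own).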